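The step `C[Si](C)(C)C[C@:8]1(C)[CH:1]=[CH:2][C:9]1=O>>C[Si](C)(C)C/[C:8](C)=[CH:1]\[CH:2]=[C:9]=O` starts from a four-membered ring. C8 carries a methyl group and a trimethylsilylmethyl group and is bonded to C1 and to C9. C9 is the carbonyl carbon, and C1 and C2 are the two ring carbons joined by the double bond, each with one hydrogen. C2 stands next to C9. The silicon sits one methylene away from C8, outside the ring. On the right side the ring is gone: C9-C8 breaks, C9 is the central carbon of a ketene, C1-C2 drops to a single bond, and C8 keeps its two groups on a double bond to C1.

As drawn, from left to right, this step is an electrocyclic ring opening of a cyclobutenone to a vinylketene.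

One saddle point lies between these two ends. How high is it? And what becomes of that height when the kind of energy, the level or the medium is changed?

For the height itself, the level is ωB97M-V/def2-TZVP//B3LYP-D3(BJ)/def2-SVP in the gas phase and the energies are given in electronic energy, unless something else is named; a barrier is counted from the reactant at its lowest located minimum. On that footing the calculation finds a barrier in electronic energy above the reactant at its lowest located minimum at ωB97M-V/def2-TZVP//B3LYP-D3(BJ)/def2-SVP in the gas phase that comes to 32.4 kcal/mol.

What becomes of that height when bare electronic energy gives way to other kinds of energy? The vibrations at their zero point enter the count, and with them comes a barrier in electronic energy with zero-point energy above the reactant at its lowest located minimum at ωB97M-V/def2-TZVP//B3LYP-D3(BJ)/def2-SVP in the gas phase that comes to 30.5 kcal/mol. The enthalpy of activation is the difference in enthalpy between the saddle point and the reactant, the heat taken up at constant pressure on the way to the saddle point. For this step the calculation arrives at a barrier in enthalpy above the reactant at its lowest located minimum at ωB97M-V/def2-TZVP//B3LYP-D3(BJ)/def2-SVP in the gas phase that comes to 30.6 kcal/mol. Free energy is the next kind, with a barrier in free energy (harmonic, 1 atm) above the reactant at its lowest located minimum at ωB97M-V/def2-TZVP//B3LYP-D3(BJ)/def2-SVP in the gas phase that comes to 30.0 kcal/mol. Another standard state yields a barrier in free energy (harmonic, 1 M) above the reactant at its lowest located minimum at ωB97M-V/def2-TZVP//B3LYP-D3(BJ)/def2-SVP in the gas phase that comes to 30.0 kcal/mol. A separate treatment of the low modes brings a barrier in free energy (low modes after Grimme, 1 atm) above the reactant at its lowest located minimum at ωB97M-V/def2-TZVP//B3LYP-D3(BJ)/def2-SVP in the gas phase that comes to 30.2 kcal/mol. The same treatment at the other standard state yields a barrier in free energy (low modes after Grimme, 1 M) above the reactant at its lowest located minimum at ωB97M-V/def2-TZVP//B3LYP-D3(BJ)/def2-SVP in the gas phase that comes to 30.2 kcal/mol.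

What happens when the structures stay and the level changes? Level after level on the same structures (the saddle point and the minima on both sides, from B3LYP-D3(BJ)/def2-SVP), the barrier in electronic energy above the reactant at its lowest located minimum in the gas phase reads 28.9 kcal/mol at B3LYP-D3(BJ)/def2-SVP, 32.5 kcal/mol at M06-2X/6-31G(d), 30.1 kcal/mol at PBE0-D3(BJ)/def2-TZVP, 32.7 kcal/mol at ωB97X-D/def2-TZVP and 32.4 kcal/mol at ωB97M-V/def2-TZVP. Taken one at a time, set against B3LYP-D3(BJ)/def2-SVP, M06-2X/6-31G(d)//B3LYP-D3(BJ)/def2-SVP raises the barrier, counted from the reactant at its lowest located minimum, by 3.6 kcal/mol, both in electronic energy in the gas phase. Next, set against B3LYP-D3(BJ)/def2-SVP, PBE0-D3(BJ)/def2-TZVP//B3LYP-D3(BJ)/def2-SVP raises the barrier, counted from the reactant at its lowest located minimum, by 1.2 kcal/mol, both in electronic energy in the gas phase. For the third, set against B3LYP-D3(BJ)/def2-SVP, ωB97X-D/def2-TZVP//B3LYP-D3(BJ)/def2-SVP raises the barrier, counted from the reactant at its lowest located minimum, by 3.8 kcal/mol, both in electronic energy in the gas phase.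

The last question is the medium. What does a continuum around the molecule do to the barrier? In one continuum treatment, at B3LYP-D3(BJ)/def2-SVP, in electronic energy, a conductor-like polarizable continuum model of acetonitrile in place of the gas phase raises the barrier, counted from the reactant at its lowest located minimum, by 1.1 kcal/mol. In a second, at B3LYP-D3(BJ)/def2-SVP, in electronic energy, the SMD (solvation model based on density) continuum model of acetonitrile in place of the gas phase raises the barrier, counted from the reactant at its lowest located minimum, by 1.2 kcal/mol. In a third, at B3LYP-D3(BJ)/def2-SVP, in electronic energy, a conductor-like polarizable continuum model of toluene in place of the gas phase moves the barrier, counted from the reactant at its lowest located minimum, by 0.6 kcal/mol, which counts as about the same. In a fourth, at B3LYP-D3(BJ)/def2-SVP, in electronic energy, the SMD (solvation model based on density) continuum model of toluene in place of the gas phase moves the barrier, counted from the reactant at its lowest located minimum, by 0.8 kcal/mol, which counts as about the same.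

Where does the step lead? The path closes with a -8.1 kcal/mol reaction energy in electronic energy between the minima at the two ends of the path at B3LYP-D3(BJ)/def2-SVP in the gas phase. The step ends with a -4.9 kcal/mol reaction energy in electronic energy between the minima at the two ends of the path at ωB97M-V/def2-TZVP//B3LYP-D3(BJ)/def2-SVP in the gas phase.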